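The reaction as drawn is `c1c(ccc([C@H](c2ncccc2)c2cccc[c:6]2[O-:4])c1)F.C[CH2:2][Br:7]>>c1([C@@H](c2ccc(cc2)F)c2cccc[c:6]2[O:4][CH2:2]C)ccccn1.[Br-:7]`. In the substrate, O4 carries the formal negative charge and sits on the ring carbon C6. The ring carbon next to C6 bears a stereocentre, which also holds a fluorophenyl group and a pyridyl group. In the bromoethane, C2 is a methylene carbon that holds a methyl group and Br7. Between the two sides, the O4-C2 bond forms and the C2-Br7 bond breaks. In the products, O4 is bonded to both C6 and C2, and Br7 stands alone as bromide. What happens here is an SN2 attack on an alkyl halide by an aryloxide.

How high is the barrier of this step, and how does that height depend on the kind of energy quoted and on the zero of the count? Behind both geometries and energies stands the neural network potential OrbMol v2. In this discussion, the measure is gas-phase electronic energy, from the separated molecules, where nothing else is named. For the saddle point of this step, the computation finds a barrier of 2.2 kcal/mol, in electronic energy, above the separated molecules. The barrier comes from one initial conformer.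

What does the treatment of the vibrations do to this figure? The treatment of low modes after Grimme places the entropy of each vibration between that of a harmonic oscillator and that of a free rotor, the softer vibrations lying closer to the rotor, while zero-point energy and enthalpy stay harmonic. Free energy (298 K, 1 atm, Grimme's treatment of low modes) instead of electronic energy raises the barrier from the isolated molecules by 12.8 kcal/mol. The same saddle point carries a barrier of 15.0 kcal/mol, in free energy, above the isolated molecules.

From where is the barrier counted, when two molecules meet in this step? From the two partners' complex the electronic barrier is 13.0 kcal/mol higher than from the isolated molecules. That second count gives the step a barrier of 15.2 kcal/mol, in electronic energy, above the partners' complex. Free energy on the same count gives a barrier of 15.5 kcal/mol, in free energy, above the complex of both partners. The potential approximates ωB97M-V with def2-TZVPD.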